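Let us start with what the drawing tells you. The reactant `C=C1C[CH:5]=[N:1][N:7]=[CH:9]1` is a six-membered ring. In it N1 and N7 are joined to each other, and each nitrogen is drawn with a double bond to a carbon that bears one hydrogen: N1 to C5, N7 to C9. What sits next to these atoms? C5 is attached to a ring methylene group. C9 is attached to the ring carbon that carries the methylene group outside the ring. That is the whole neighbourhood.

Now look at the product, `C=C1C[CH-:5][N+:1]2=[N:7][C@@H:9]12`. C9 has become a stereocentre with four single bonds, and it is joined to both nitrogens. N1 is drawn with a positive charge, C5 with a negative one, and the double bond now stands between N1 and N7. So what has to happen? C9-N1 forms, and with it C9, N7 and N1 make a small ring inside the old one. C5-N1 drops to a single bond. C9-N7 drops to a single bond as well. In the whole step only C9-N1 is a new bond, and nothing is cut.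

Here are the questions you can put to this path. How high is the climb? Where on the way does the transition state lie? And what is left of the climb once the new bond is in place?

Two conventions before we walk: by bond order is meant the Wiberg bond order in the IAO basis. Also, unless something else is named, an energy here is an electronic energy at B3LYP-D3(BJ)/def2-SVP in the gas phase, and a barrier is counted from the minimum at the reactant end of the path.

Keep your eye on the distance between C9 and N1, the pair that has to meet across N7. Where does the new bond reach its midpoint? The calculation finds that C9-N1 is half changed at 53% of the stretch of the path in which the bonds change. Stop at that very place and look at the molecule: 53% into the stretch of the path in which the bonds change, the electronic energy at B3LYP-D3(BJ)/def2-SVP in the gas phase stands at 67.3 kcal/mol above the minimum at the reactant end of the path; C9-N1 is 1.82 Å long (bond order 0.46).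

Is that the top? Ask where the saddle point is, and the computed path says that the transition state comes at 76% of the stretch of the path in which the bonds change. As for its character, judged by how far the bond changes have come, the transition state is late. The reacting atoms there form a ring of three atoms, namely C9, N7 and N1.

How many humps does the path have? In the calculation, the path runs in one stage.

Next, go on to the product end and look again at the same pair of atoms and at the energy beside them: 99% into the stretch of the path in which the bonds change, the electronic energy at B3LYP-D3(BJ)/def2-SVP in the gas phase stands at 70.9 kcal/mol above the minimum at the reactant end of the path; C9-N1 is 1.49 Å long (bond order 0.84).

That leaves the height itself. From the path's own geometries comes a barrier of 73.9 kcal/mol in electronic energy above the minimum at the reactant end of the path at B3LYP-D3(BJ)/def2-SVP in the gas phase. A second energy evaluation on those geometries yields a barrier of 74.5 kcal/mol in electronic energy above the minimum at the reactant end of the path at ωB97M-V/def2-TZVP//B3LYP-D3(BJ)/def2-SVP in the gas phase.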